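`CCC[C:6](=[C:4]=[O:3])[C:10](C)=[O:2].C1C[C:1](=[O:7])C1`

Bonds to make: O2-C1 and C4-O7, in this step: `CCC[C:6](=[C:4]=[O:3])[C:10](C)=[O:2].C1C[C:1](=[O:7])C1>>CCC[C:6]1=[C:10](C)[O:2][C:1]2(CCC2)[O:7][C:4]1=[O:3]`. As drawn, from left to right, this step is a [4+2] cycloaddition of an alpha-oxoketene with a carbonyl compound to a 1,3-dioxin-4-one. Nothing breaks outright here, and the remaining changes are changes of bond order between atoms that stay joined.

One molecule is `CCC[C:6](=[C:4]=[O:3])[C:10](C)=[O:2]`, an open-chain ketene. Its C6 bears a propyl chain and two other carbons. One of these is C4, the ketene carbon, drawn with double bonds to both C6 and O3. The other is C10, a ketone carbon that carries O2 as its carbonyl oxygen and also a methyl group. Read along the connections, O2, C10, C6 and C4 make a chain of four atoms, and O2 and C4 are its two ends.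

The other molecule is `[O:7]=[C:1]1CCC1`, cyclobutanone, a four-membered ring of carbons. C1 is its carbonyl carbon, with O7 doubly bonded to it and a methylene group on each side in the ring. C1 and O7 are the two atoms this partner brings to the new connections.

Now the bookkeeping. O2 attaches to C1, and O7 attaches to C4, which gives the two new bonds. O2-C10 drops to a single bond. C10-C6 rises to a double bond. C6-C4 drops to a single bond. C1-O7 drops to a single bond. C4-O3 is drawn as a double bond on both sides of the arrow.

New in `CCC[C:6]1=[C:10](C)[O:2][C:1]2(CCC2)[O:7][C:4]1=[O:3]` is a six-membered ring of O2, C1, O7, C4, C6 and C10. C1 now bears two oxygens and is shared with the four-membered ring, which makes it a spiro centre. C4 is now a carbonyl carbon with O7 as its ring oxygen.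

B3LYP-D3(BJ)/def2-SVP for energies, geometries and harmonic frequencies alike, ideal gases at 298.15 K and 1 atm each; in this class two molecules meet at the saddle point, and barriers count from the separated molecules. Added here are the changes in zero-point energy and thermal enthalpy and the entropy term, which is minus the temperature times the change in entropy. A correction of +16.5 kcal/mol leads from 2.2 kcal/mol in electronic energy to 18.7 kcal/mol in free energy. Two molecules become one unit at the saddle point, so free motion turns into vibration: the entropy term alone comes to +15.5 kcal/mol. 66 reactions of the class are counted: their median correction is +15.2 kcal/mol, and four of five run from +14.0 kcal/mol to +16.2 kcal/mol; here it lies over that range. For a further reaction of the class: its electronic barrier plus 15.2 kcal/mol, margin 1.2 kcal/mol: enough in at least four of five counted reactions. 2.2 kcal/mol plus 15.2 kcal/mol makes 17.4 kcal/mol; computed: 18.7 kcal/mol; the gap, 1.3 kcal/mol, lies outside the margin.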